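`C[N-:1][N+:6]#[C:7]C(F)(F)F.[CH:5]#[CH:8]`

Two bonds have to be made in this step: C7-C5 forms and N1-C8 forms. None has to be broken outright. The partners are `C[N-:1][N+:6]#[C:7]C(F)(F)F`, a chain in which N1 bears a methyl group and a formal negative charge, N6 a formal positive charge, and C7 the trifluoromethyl group, and `[CH:5]#[CH:8]`, the two-carbon alkyne. The product `C[n:1]1[n:6][c:7](C(F)(F)F)[cH:5][cH:8]1` is a five-membered ring as drawn, with the methyl group still on N1 and the trifluoromethyl group still on C7. Within the chain, the triple bond drawn for C7-N6 is drawn at reduced order in the product, and the same is true of the triple bond C5-C8 of the alkyne. At the saddle point the reacting atoms form a ring of five atoms. The saddle point and the minima on both sides were optimised at B3LYP-D3(BJ)/def2-SVP in the gas phase; the other two levels considered here are single points on those structures.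

What remains open is a matter of numbers. By how much does the barrier differ when these structures are evaluated at another level? And how high is it in each case? Some convention is needed at this point: what follows is electronic energy at B3LYP-D3(BJ)/def2-SVP in the gas phase wherever nothing else is named, with each barrier counted from the separated molecules.

The shifts are taken in turn, beginning with the level that keeps the method and changes the basis set. For this case, in electronic energy in the gas phase, the change from B3LYP-D3(BJ)/def2-SVP to B3LYP-D3(BJ)/def2-TZVP//B3LYP-D3(BJ)/def2-SVP raises the barrier, counted from the separated molecules, by 2.8 kcal/mol. The second alternative differs from the geometry's own level in both respects, and here, in electronic energy in the gas phase, the change from B3LYP-D3(BJ)/def2-SVP to ωB97X-D/6-311+G(d,p)//B3LYP-D3(BJ)/def2-SVP raises the barrier, counted from the separated molecules, by 4.2 kcal/mol.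

With the shifts stated, the barriers themselves can be set out in the same sequence of levels. For the closure of C7-C5 and N1-C8 in this one case, the barrier in electronic energy above the separated molecules in the gas phase, always with the saddle point and the minima on both sides as optimised at B3LYP-D3(BJ)/def2-SVP, comes to 3.2 kcal/mol at B3LYP-D3(BJ)/def2-SVP, 6.0 kcal/mol at B3LYP-D3(BJ)/def2-TZVP and 7.4 kcal/mol at ωB97X-D/6-311+G(d,p).

The reaction energies belong to a separate question: what separates the two partners from the ring product at each of the three levels? The geometry's own level yields a -119.0 kcal/mol reaction energy in electronic energy between the separate, relaxed molecules of the two sides at B3LYP-D3(BJ)/def2-SVP in the gas phase. The single points with the second basis set return a -110.3 kcal/mol reaction energy in electronic energy between the separate, relaxed molecules of the two sides at B3LYP-D3(BJ)/def2-TZVP//B3LYP-D3(BJ)/def2-SVP in the gas phase. For the third level the computed value is a -120.4 kcal/mol reaction energy in electronic energy between the separate, relaxed molecules of the two sides at ωB97X-D/6-311+G(d,p)//B3LYP-D3(BJ)/def2-SVP in the gas phase.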